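Bonds to make and bonds to weaken, read off `FC(F)(F)[C:4]#[N+:6][O-:2].c1coc([C:9]#[N:5])n1>>FC(F)(F)[c:4]1[n:6][o:2][c:9](-c2ncco2)[n:5]1`: C4-N5 and O2-C9 are the two to make, and C4-N6 and N5-C9 are the two triple bonds that have to give way. As drawn, from left to right, this step is a 1,3-dipolar cycloaddition of a nitrile oxide to a nitrile.

Note to self on the partners. `[O-:2][N+:6]#[C:4]C(F)(F)F` is the nitrile oxide: a chain of three atoms, C4, N6, O2, with C4 triple-bonded to N6 and N6 single-bonded to O2. The formal charges are plus on N6 and minus on O2. C4 carries a trifluoromethyl group as its one substituent, and O2 is bonded to N6 alone. `[N:5]#[C:9]c1ncco1` is the nitrile: an oxazole ring with a cyano group, C9 triple-bonded to N5, on the ring carbon between the ring oxygen and the ring nitrogen. N5 is the bare end of that group, bonded to C9 alone. The oxazole ring has five atoms, and none of its bonds is on the list of changes.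

The ends pair up crosswise. C4 bonds to N5, the new bond C4-N5, and O2 bonds to C9, the new bond O2-C9. C4-N6 drops to a double bond, and so does N5-C9.

At the saddle point the reacting atoms form a ring of five atoms.

The product `FC(F)(F)[c:4]1[n:6][o:2][c:9](-c2ncco2)[n:5]1` has one new ring of five atoms, in the order C4, N6, O2, C9, N5, and it carries neutral atoms throughout. In it C4 bears the trifluoromethyl group and C9 bears the oxazole ring, joined through the same ring carbon as in the nitrile.

Both barriers are electronic energies in the gas phase, counted from the separated molecules, on geometries from B3LYP-D3(BJ)/def2-SVP. +3.7 kcal/mol: by so much this step's barrier moves from B3LYP-D3(BJ)/def2-SVP, 11.0 kcal/mol, to ωB97M-V/def2-TZVP, 14.7 kcal/mol. For that change the class's median is +3.8 kcal/mol over 56 steps computed alike; eight of ten lie between +3.1 kcal/mol and +4.5 kcal/mol; this step lies inside that span. Add the class's median to a barrier at B3LYP-D3(BJ)/def2-SVP: in eight of ten or more of these steps the sum lay within 0.7 kcal/mol of the barrier at ωB97M-V/def2-TZVP; on a next step of the class allow for as much. For this step the sum is 14.8 kcal/mol and the barrier at ωB97M-V/def2-TZVP 14.7 kcal/mol: 0.1 kcal/mol apart, within the allowance; without the median added the miss is 3.7 kcal/mol; this step is one of the 56 steps counted.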